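The forecaster had the drawings of the two molecules, the bonds that change, the level and the medium, and it had no number from the calculation. The reaction as drawn is `C[C:6](=[O:9])[C:3](c1cccnc1)=[C:2]=[O:7].C[C:10]#[CH:8]>>C[c:6]1[o:9][cH:8][c:10](C)[c:2](=[O:7])[c:3]1-c1cccnc1`.

As drawn, from left to right, this step is a [4+2] cycloaddition of an alpha-oxoketene with an alkyne to a 4H-pyran-4-one.

Partner A is `C[C:6](=[O:9])[C:3](=[C:2]=[O:7])c1cccnc1`, which bears C2, C3, C6, O7 and O9, and partner B is `[CH:8]#[C:10]C`, which bears C8 and C10. In partner A the acetyl carbon C6 carries O9 and is joined to C3. C3 carries the pyridine ring and is doubly bonded to C2, the ketene carbon that holds O7. In partner B, C10 holds the methyl group and C8 holds the hydrogen at the end of the triple bond. Two new bonds must form, O9-C8 and C2-C10. O9-C6 drops to a single bond, C6-C3 rises to a double bond, C3-C2 drops to a single bond and C8-C10 drops to a double bond. The product is a six-membered ring with one oxygen in it and a carbonyl group on it.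

The two ends of the four-atom stretch from O9 to C2 looked very unequal to the forecaster. It reasoned that C2 would be strongly electrophilic, flanked by the cumulated oxygen and conjugated to the acetyl group. It thought that O9 would be a nucleophilic end with only a weak drive to bond to C8. The forecaster expected a concerted but highly asynchronous transition state, with C2-C10 well advanced and O9-C8 scarcely begun. It judged that the pyridine ring on C3 would draw some electron density away and, probably mistakenly, that this would slightly lower the reactivity of the ketene (electron withdrawal usually makes a ketene a more reactive electrophile). It reasoned that propyne would be a poor partner as an unactivated alkyne, and that both points should push the barrier up. It expected C2-C10 to be tight at the transition state and O9-C8 to be long. The forecaster concluded that the transition state would be central overall, with one bond well on and the other at its start.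

Now the calculation. The saddle point comes with a single imaginary frequency of 436i cm-1, and the path has a single stage. Take the new carbon-carbon bond: the optimised structure has C2-C10 measuring 2.06 Å at the transition state, against C2-C10 measuring 1.47 Å at the product end of the path. The blind forecast of 2.15 Å for C2-C10 at the transition state came out 0.09 Å too long, which counts as a hit. At the oxygen end the structure has O9-C8 measuring 2.19 Å, against O9-C8 measuring 1.35 Å at the product end of the path. The blind forecast of 2.55 Å for O9-C8 at the transition state came out 0.36 Å too long.

Bond orders are Wiberg bond orders in the IAO basis and charges are IAO charges, at B3LYP-D3(BJ)/def2-SVP. Along the chain of partner A the calculation has an O9-C6 bond order of 1.61 at the transition state, a C6-C3 bond order of 1.19 and a C3-C2 bond order of 1.37. The two remaining multiple bonds stand at a C8-C10 bond order of 2.44 and a C2-O7 bond order of 1.93. The new links themselves show a C2-C10 bond order of 0.35 and an O9-C8 bond order of 0.19. C2-C10 has made 33% of its change in bond order, and O9-C8 has made 17% of its change in bond order. The two forming bonds have made 25% of their change in bond order on average, with a synchronicity of 0.69 at the transition state. In the motion across the saddle point, of the stretching of the two forming bonds in the imaginary mode, C2-C10 makes up 75%. On the character of the saddle point, the blind forecast that the transition state would be central does not hold: the saddle point is early.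

Charge moves between the partners as well: partner B has given up 0.18 e of charge at the transition state, and partner A has taken up 0.18 e of charge at the transition state. The alkyne carbon C8 carries -0.07 e on C8 at the transition state, against -0.25 e on C8 at the reactant end of the path. Among the frontier orbitals, the gap from the HOMO of partner A to the LUMO of partner B at B3LYP-D3(BJ)/def2-SVP, 8.1 eV, is larger than the gap from the HOMO of partner B to the LUMO of partner A at B3LYP-D3(BJ)/def2-SVP, 5.4 eV.

That leaves the energy. The level is ωB97M-V/def2-TZVP//B3LYP-D3(BJ)/def2-SVP in the gas phase and the energies are given in free energy (low modes after Grimme, 1 atm), unless something else is named; a barrier is counted from the complex of the two partners. For the cost of reaching the saddle point, the 21.5 kcal/mol of electronic energy to distort partner A, the 10.5 kcal/mol of electronic energy to distort partner B and the electronic interaction energy of -13.3 kcal/mol between them add up to the barrier of 18.7 kcal/mol in electronic energy above the separated molecules at B3LYP-D3(BJ)/def2-SVP in the gas phase. The step as a whole carries a reaction energy in free energy (low modes after Grimme, 1 atm) between the minima at the two ends of the path at ωB97M-V/def2-TZVP//B3LYP-D3(BJ)/def2-SVP in the gas phase that comes to -45.8 kcal/mol. For the climb, the calculation gives a barrier in free energy (low modes after Grimme, 1 atm) above the complex of the two partners at ωB97M-V/def2-TZVP//B3LYP-D3(BJ)/def2-SVP in the gas phase that comes to 31.8 kcal/mol. The blind forecast of 28.0 kcal/mol for the barrier in free energy (low modes after Grimme, 1 atm) above the complex of the two partners at ωB97M-V/def2-TZVP//B3LYP-D3(BJ)/def2-SVP in the gas phase came out 3.8 kcal/mol too low.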